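`CC(C)(C)[C:6]#[N+:4][CH2-:9].CS[C:5]#[CH:1]>>CS[C:5]1=[CH:1][CH2:9][N:4]=[C:6]1C(C)(C)C`

`c1ccc([C:6]#[N+:4][CH2-:9])cc1.CS[C:5]#[CH:1]>>CS[C:5]1=[CH:1][CH2:9][N:4]=[C:6]1c1ccccc1`

One class holds both reactions shown: taken from left to right as drawn, either one is a 1,3-dipolar cycloaddition of a nitrile ylide to an alkyne.

Same in both reactions: the alkyne on the left-hand side, with a methylsulfanyl group on C5 and a hydrogen on C1, and the ylide chain C6, N4, C9, drawn with a triple bond from C6 to N4, a positive charge on N4 and a negative charge on the methylene end C9. That makes two molecules on the left and one on the right. The right-hand side of each reaction is a five-membered ring of C5, C1, C9, N4 and C6, with no formal charges left. New on that side: C6-C5 forms and C9-C1 forms, so the two ends of the ylide chain are tied to the two alkyne carbons. C5-C1, a triple bond on the left, is a double bond in the ring, and the triple bond between C6 and N4 is a double bond there too. No link between two atoms is gone. The one changed group: the tert-butyl member carries tert-butyl on C6, the phenyl member carries phenyl on C6. On both sides of each reaction that group is bonded directly to C6, one of the atoms whose bonds change.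

The level B3LYP-D3(BJ)/def2-SVP and electronic energy are common to the four reaction energies; in the solvent model no structure is relaxed again: reactants and products stand as optimised in the gas phase; for both members the reaction energy is taken between the separate, relaxed molecules of the two sides, right-hand side less left-hand side; two reaction energies within 1.0 kcal/mol of each other are too close to call; otherwise the more negative one is named as the lower.

For the reaction energy in the gas phase the calculation returns -95.3 kcal/mol for the tert-butyl member and -94.1 kcal/mol for the phenyl member: a difference of 1.2 kcal/mol, and the tert-butyl member lies lower.

The reaction energies in a conductor-like polarizable continuum model of toluene are -94.5 kcal/mol (the tert-butyl member) and -93.5 kcal/mol (the phenyl member): a difference of 1.0 kcal/mol, too close to call.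

The difference, the phenyl member's reaction energy less the tert-butyl member's, is itself a reaction energy: that of a formal exchange, the phenyl member's reaction run forwards and the tert-butyl member's run backwards.

As the medium changes, the tert-butyl member's reaction energy shifts by +0.8 kcal/mol, the phenyl member's by +0.6 kcal/mol; the difference between the two changes by 0.2 kcal/mol, from +1.2 kcal/mol to +1.0 kcal/mol.

For this class the count runs over 330 pairs, which draw on 305 reactions: the median shift of a reaction energy is 0.6 kcal/mol in size, the median change of a difference 0.2 kcal/mol; eight in ten differences change by 0.3 kcal/mol or less; of 193 pairs with a lower member in the gas phase, that member is still the lower in the conductor-like model of toluene in 183, the other one in none, and the call is too close in 10; the pairs counted for the class include this pair.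

If a further pair from the class is to be judged, estimate the difference in the conductor-like model of toluene by the one in the gas phase; eight times out of ten the two lie within 0.3 kcal/mol; the lower member stays the lower in 183 of 193 pairs that can be ranked; single reaction energies are shifted at least twice as much, 0.6 kcal/mol against 0.2 kcal/mol in the median; what is measured is the change of medium, not the error of the continuum model.

This pair's own difference changes by 0.2 kcal/mol between the two settings, within the rule's 0.3 kcal/mol; the ranking that can be given in the gas phase, with the tert-butyl member lower, is too close to call in the conductor-like model of toluene.

How often such an estimate holds was counted on some computed cases of the class; for further cases it may hold less often.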